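`CO[CH:9]=[C:6]=O.COC(=O)OC[CH:2]=[O:8]`

C2 of the aldehyde carries a hydrogen and a methylene carbon, and that methylene carbon bears the group that is changed. In one partner this group is methoxycarbonyloxy, in `COC(=O)OC[CH:2]=[O:8]`, and in the other it is tert-butoxy, in `CC(C)(C)OC[CH:2]=[O:8]`. Each group is joined through an oxygen, and one methylene carbon stands between that oxygen and C2. No reacting atom bears the changed group. The other partner is the same in both members: the ketene `CO[CH:9]=[C:6]=O`, with a methoxy group on C9 and the ketene oxygen on C6. The reaction is `CO[CH:9]=[C:6]=O.COC(=O)OC[CH:2]=[O:8]>>COC(=O)OC[C@@H:2]1[C@H:9](OC)[C:6](=O)[O:8]1`. C9-C2 forms and C6-O8 forms. C9-C6 drops to a single bond, and C2-O8 drops to a single bond. The product is a four-membered lactone.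

The forecaster reasoned that a group placed there would act mainly by induction. The forecaster reasoned that the carbonyl of the carbonate would draw electrons from the methylene and make C2 a stronger electrophile toward C9. The forecaster judged that C9-C2 would be the more demanding bond to form. The forecaster mistook the tert-butoxy group, which in fact withdraws electrons by induction through the methylene, for a donor to C2, and reasoned that its branching should hinder the approach of the ketene. The forecaster concluded that the methoxycarbonyloxy member would have the lower barrier, and it guessed a figure for the gap between the two.

Energies are given in electronic energy at ωB97M-V/def2-TZVP//B3LYP-D3(BJ)/def2-SVP in the gas phase, unless something else is named, and a barrier is counted from the separated molecules. As to the order of the two barriers, the blind forecast that the methoxycarbonyloxy member would have the lower barrier does not hold: the barrier in electronic energy above the separated molecules at ωB97M-V/def2-TZVP//B3LYP-D3(BJ)/def2-SVP in the gas phase for the tert-butoxy member, 11.7 kcal/mol, is lower than that for the methoxycarbonyloxy member, 13.4 kcal/mol. The blind forecast of 2.0 kcal/mol for the gap by which the methoxycarbonyloxy member would lie below the other, both barriers taken in electronic energy above the separated molecules at ωB97M-V/def2-TZVP//B3LYP-D3(BJ)/def2-SVP in the gas phase, came out 3.7 kcal/mol too large. In the calculation, the barrier in electronic energy above the separated molecules at ωB97M-V/def2-TZVP//B3LYP-D3(BJ)/def2-SVP in the gas phase of the methoxycarbonyloxy member lies 1.7 kcal/mol above that of the tert-butoxy member.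

The transition states come next. The charges are IAO charges and the bond orders are of Wiberg's kind, in the IAO basis, at B3LYP-D3(BJ)/def2-SVP. The changed group is attached through the methylene on C2. The next bond to ask about is C9-C2. C9-C2 at the transition state of the methoxycarbonyloxy member, 2.39 Å, is longer than that bond at the transition state of the tert-butoxy member, 2.33 Å. The other forming bond, C6-O8, closes on the oxygen of the same aldehyde. C6-O8 at the transition state of the methoxycarbonyloxy member, 1.90 Å, is shorter than that bond at the transition state of the tert-butoxy member, 1.97 Å. The aldehyde carbon comes into view again with its charge: the charge on C2 at the transition state of the tert-butoxy member, 0.23 e, is more positive than that at the transition state of the methoxycarbonyloxy member, 0.20 e. At the aldehyde oxygen, the optimised structures have a charge of -0.41 e on O8 at the transition state of the methoxycarbonyloxy member, beside a charge of -0.43 e on O8 at the transition state of the tert-butoxy member. At the two ketene carbons, the two members are about the same in the charge on C9 and the charge on C6, all at the transition state. Along the path, the transition state is early in both members.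

The step ends in the lactone, and at that end the reaction energy in electronic energy between the separate, relaxed molecules of the two sides at ωB97M-V/def2-TZVP//B3LYP-D3(BJ)/def2-SVP in the gas phase for the tert-butoxy member, -44.3 kcal/mol, and that for the methoxycarbonyloxy member, -43.6 kcal/mol, are about the same. One further pair of barriers belongs here. The barrier in electronic energy above the separated molecules at B3LYP-D3(BJ)/def2-SVP in the gas phase for the tert-butoxy member, 6.5 kcal/mol, and that for the methoxycarbonyloxy member, 6.7 kcal/mol, are about the same.

And how does the barrier go with the C6-O8 distance at the transition state?

In this pair the lower barrier in electronic energy above the separated molecules at ωB97M-V/def2-TZVP//B3LYP-D3(BJ)/def2-SVP in the gas phase goes with the longer C6-O8 distance at the transition state.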